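A: Start with `N[CH:4](O)[CH2:9][O:1][NH2:6]`. C4 bears an amino group, a hydroxyl group and one hydrogen, and it is bonded to the methylene carbon C9. C9 is joined to O1, O1 to N6, and N6 is an amino end with two hydrogens, one of them H6.

B: And the products?

A: `[H]/[N:6]=[O+:1]/[CH2-:9]` and `N[CH2:4]O`. The chain splits: C4-C9 breaks, N6-H6 breaks, and C4-H6 forms. C4 keeps its amino and hydroxyl groups and takes up H6. The other fragment is drawn with a formal positive charge on O1 and a formal negative charge on C9.

B: So H6 travels from one end of the chain to the carbon that is being released. Which atoms take part at the saddle point?

A: C4, C9, O1, N6 and H6; at the saddle point the reacting atoms form a ring of five atoms. The saddle point and the minima on both sides were optimised at B3LYP-D3(BJ)/def2-SVP; every other level is a single point on those structures.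

B: Then my questions are these. How high is the barrier at the level of the geometries? What do the other levels give for it? Which way does each of them move it?

A: A convention to begin with: unless something else is named, an energy here is an electronic energy at B3LYP-D3(BJ)/def2-SVP in the gas phase, and a barrier is counted from the minimum at the reactant end of the path.

B: Fine. Go through the levels by name.

A: For this step, the barrier in electronic energy above the minimum at the reactant end of the path in the gas phase, always with the saddle point and the minima on both sides as optimised at B3LYP-D3(BJ)/def2-SVP, comes to 81.8 kcal/mol at B3LYP-D3(BJ)/def2-SVP, 82.0 kcal/mol at B3LYP/def2-SVP, 89.2 kcal/mol at M06-2X/def2-TZVP and 88.5 kcal/mol at ωB97M-V/def2-TZVP.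

B: What does the step cost from end to end?

A: The level of the geometries yields a reaction energy of 51.2 kcal/mol in electronic energy between the minima at the two ends of the path at B3LYP-D3(BJ)/def2-SVP in the gas phase. The second level in the row has a reaction energy of 49.6 kcal/mol in electronic energy between the minima at the two ends of the path at B3LYP/def2-SVP//B3LYP-D3(BJ)/def2-SVP in the gas phase. Next comes a reaction energy of 60.8 kcal/mol in electronic energy between the minima at the two ends of the path at M06-2X/def2-TZVP//B3LYP-D3(BJ)/def2-SVP in the gas phase. The remaining level has a reaction energy of 60.0 kcal/mol in electronic energy between the minima at the two ends of the path at ωB97M-V/def2-TZVP//B3LYP-D3(BJ)/def2-SVP in the gas phase.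

B: Back to the barrier. What does the dispersion term do to it?

A: Here, at B3LYP-D3(BJ)/def2-SVP, in electronic energy, the D3(BJ) dispersion term moves the barrier, counted from the minimum at the reactant end of the path, by 0.2 kcal/mol, which counts as about the same.

B: And the two levels with the other basis set, in the same order?

A: Set against B3LYP-D3(BJ)/def2-SVP, M06-2X/def2-TZVP//B3LYP-D3(BJ)/def2-SVP raises the barrier, counted from the minimum at the reactant end of the path, by 7.4 kcal/mol, both in electronic energy in the gas phase.

B: And the other one?

A: Set against B3LYP-D3(BJ)/def2-SVP, ωB97M-V/def2-TZVP//B3LYP-D3(BJ)/def2-SVP raises the barrier, counted from the minimum at the reactant end of the path, by 6.7 kcal/mol, both in electronic energy in the gas phase.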